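`Br[C:6]#[N+:8][O-:5].O=C/[CH:2]=[CH:7]/c1ccco1`

Two bonds have to be made here: C6-C7 forms and O5-C2 forms. Nothing is cut outright. The partners are `Br[C:6]#[N+:8][O-:5]`, a three-atom unit that runs from O5 through N8 to C6 and carries a bromine on C6, and `O=C/[CH:2]=[CH:7]/c1ccco1`, an alkene with an aldehyde group on C2 and a furyl ring on C7. In the drawn structures C6-N8 drops to a double bond from a triple one, and C7-C2 drops to a single bond. The product `O=C[C@@H:2]1[O:5][N:8]=[C:6](Br)[C@H:7]1c1ccco1` holds a new five-membered ring in which the aldehyde carbon hangs on C2, next to the ring oxygen, and the furyl group on C7, next to the carbon that keeps its bromine. At the saddle point the reacting atoms form a ring of five atoms, with the aldehyde's carbonyl group s-cis to the reacting C7-C2 double bond.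

For a chemist who wants to use a barrier from such a study, the open questions are plain. How high is the climb to this saddle point? How much energy is set free once the ring is closed? And how does the answer depend on the level named beside it? The saddle point and the minima on both sides were optimised at B3LYP-D3(BJ)/def2-SVP, and every other level is a single point on those geometries.

To fix the terms: energies are given in electronic energy at B3LYP-D3(BJ)/def2-SVP in the gas phase, unless something else is named, and a barrier is counted from the separated molecules. The geometry's own level yields a barrier in electronic energy above the separated molecules at B3LYP-D3(BJ)/def2-SVP in the gas phase that comes to 5.8 kcal/mol. The ring closure comes with a -38.4 kcal/mol reaction energy in electronic energy between the separate, relaxed molecules of the two sides at B3LYP-D3(BJ)/def2-SVP in the gas phase.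

Now the levels that keep the same family name. One of them gives a barrier in electronic energy above the separated molecules at B3LYP/def2-SVP//B3LYP-D3(BJ)/def2-SVP in the gas phase that comes to 14.2 kcal/mol. Set against the starting level, going from B3LYP-D3(BJ)/def2-SVP to B3LYP/def2-SVP//B3LYP-D3(BJ)/def2-SVP, in electronic energy in the gas phase, raises the barrier, counted from the separated molecules, by 8.5 kcal/mol. Its value for the whole step is a -30.9 kcal/mol reaction energy in electronic energy between the separate, relaxed molecules of the two sides at B3LYP/def2-SVP//B3LYP-D3(BJ)/def2-SVP in the gas phase.

With the other basis set the calculation finds a barrier in electronic energy above the separated molecules at B3LYP-D3(BJ)/6-31G(d)//B3LYP-D3(BJ)/def2-SVP in the gas phase that comes to 3.5 kcal/mol. Here going from B3LYP-D3(BJ)/def2-SVP to B3LYP-D3(BJ)/6-31G(d)//B3LYP-D3(BJ)/def2-SVP, in electronic energy in the gas phase, lowers the barrier, counted from the separated molecules, by 2.3 kcal/mol. The product side stands at a -43.4 kcal/mol reaction energy in electronic energy between the separate, relaxed molecules of the two sides at B3LYP-D3(BJ)/6-31G(d)//B3LYP-D3(BJ)/def2-SVP in the gas phase.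

Next in the row of names comes a barrier in electronic energy above the separated molecules at PBE0-D3(BJ)/def2-SVP//B3LYP-D3(BJ)/def2-SVP in the gas phase that comes to 6.2 kcal/mol. For this one, going from B3LYP-D3(BJ)/def2-SVP to PBE0-D3(BJ)/def2-SVP//B3LYP-D3(BJ)/def2-SVP, in electronic energy in the gas phase, moves the barrier, counted from the separated molecules, by 0.4 kcal/mol, which counts as about the same. It goes with a -45.0 kcal/mol reaction energy in electronic energy between the separate, relaxed molecules of the two sides at PBE0-D3(BJ)/def2-SVP//B3LYP-D3(BJ)/def2-SVP in the gas phase.

The last two levels share a name and differ in basis set. For the one, going from B3LYP-D3(BJ)/def2-SVP to ωB97X-D/def2-SVP//B3LYP-D3(BJ)/def2-SVP, in electronic energy in the gas phase, raises the barrier, counted from the separated molecules, by 4.0 kcal/mol. For the other, going from B3LYP-D3(BJ)/def2-SVP to ωB97X-D/def2-TZVP//B3LYP-D3(BJ)/def2-SVP, in electronic energy in the gas phase, raises the barrier, counted from the separated molecules, by 7.7 kcal/mol.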